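Look at what sits on the reacting atoms in this reaction: `C[C:9]([CH:8]=[CH2:7])=[CH2:5].CC(=O)[C:6]#[C:1]C(F)(F)F>>CC(=O)[C:6]1=[C:1](C(F)(F)F)[CH2:7][CH:8]=[C:9](C)[CH2:5]1`. On the left you have a chain of four carbons, C5, C9, C8 and C7. C9 carries a methyl group, C8 carries one hydrogen, and C5 and C7 are the methylene ends. In the second molecule, C1 and C6 are joined by a triple bond. C6 carries the acetyl group and C1 carries the trifluoromethyl group.

Which bonds must change? Two bonds form: C7-C1 and C5-C6. The carbon with the acetyl group therefore ends up bonded to the methylene next to the methyl-bearing C9, and the carbon with the trifluoromethyl group ends up bonded to the other methylene. The product holds a six-membered ring. C8-C9 rises to a double bond, while C7-C8 and C9-C5 drop to a single bond. The triple bond C1-C6 becomes the double bond of the ring.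

As drawn, from left to right, this step is a Diels-Alder reaction with an alkyne as the dienophile.

Turning an acyl group about its bond to the alkyne carbon can give more than one saddle point, and only one of them is given here, so its barrier is not shown to be the lowest; in a check of twelve reactions of ester and ketone alkynes (b3lyp-d3bj with def2-svp, three starts each, one group turned) two or three were found, the next about as high as the lowest on ten.

How high should the climb be? The forecaster reasoned that the acetyl and trifluoromethyl groups would both draw electron density from the triple bond. It judged the polarity gap to the methyl-substituted diene to be good. It expected the bending of the linear alkyne to cost energy, and it expected this strong activation to offset much of that cost. What about the far end of the path? The forecaster argued that two pi bonds would become two sigma bonds. It concluded that the step should be strongly exothermic.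

Now turn to the numbers. From here on, energies are given in electronic energy at ωB97M-V/def2-TZVP//B3LYP-D3(BJ)/def2-SVP in the gas phase and a barrier is counted from the separated molecules, unless something else is named. How high is the saddle point, then? The calculation gives a 13.1 kcal/mol barrier at ωB97M-V/def2-TZVP//B3LYP-D3(BJ)/def2-SVP in the gas phase, in electronic energy, above the separated molecules. The blind forecast of 21.0 kcal/mol for the barrier in electronic energy above the separated molecules at ωB97M-V/def2-TZVP//B3LYP-D3(BJ)/def2-SVP in the gas phase came out 7.9 kcal/mol too high.

From where do you count? Up to now your zero has been the separated molecules. Count from the complex of the two partners and you have a 15.7 kcal/mol barrier at ωB97M-V/def2-TZVP//B3LYP-D3(BJ)/def2-SVP in the gas phase, in electronic energy, above the complex of the two partners. Counted from the complex of the two partners the barrier in electronic energy at B3LYP-D3(BJ)/def2-SVP in the gas phase is 4.1 kcal/mol higher than counted from the separated molecules. The depth of the complex is no sharp number here: in a double-zeta basis close partners borrow each other's basis functions, and that lowers both the complex and the transition state by a few kcal/mol against the separated molecules.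

The same saddle point, the same geometries, other levels: what then? On the geometries optimised at B3LYP-D3(BJ)/def2-SVP, the saddle point's and those of the minima on both sides, the barrier in electronic energy above the separated molecules in the gas phase comes to 6.9 kcal/mol at B3LYP-D3(BJ)/def2-SVP, 15.5 kcal/mol at B3LYP/6-31G(d), 10.6 kcal/mol at M06-2X/6-311+G(d,p), 7.9 kcal/mol at PBE0-D3(BJ)/def2-TZVP and 13.1 kcal/mol at ωB97M-V/def2-TZVP. What does each change do to the value at the level of the geometries? Going from B3LYP-D3(BJ)/def2-SVP to B3LYP/6-31G(d)//B3LYP-D3(BJ)/def2-SVP, in electronic energy in the gas phase, raises the barrier, counted from the separated molecules, by 8.6 kcal/mol, and going from B3LYP-D3(BJ)/def2-SVP to M06-2X/6-311+G(d,p)//B3LYP-D3(BJ)/def2-SVP, in electronic energy in the gas phase, raises the barrier, counted from the separated molecules, by 3.7 kcal/mol. Next, going from B3LYP-D3(BJ)/def2-SVP to PBE0-D3(BJ)/def2-TZVP//B3LYP-D3(BJ)/def2-SVP, in electronic energy in the gas phase, moves the barrier, counted from the separated molecules, by 1.0 kcal/mol: the two values count as about the same.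

Last, surround the molecules with a continuum. Going from the gas phase to a conductor-like polarizable continuum model of acetonitrile at B3LYP-D3(BJ)/def2-SVP, in electronic energy, moves the barrier, counted from the separated molecules, by 0.7 kcal/mol: the two values count as about the same, and going from the gas phase to the SMD (solvation model based on density) continuum model of acetonitrile at B3LYP-D3(BJ)/def2-SVP, in electronic energy, moves the barrier, counted from the separated molecules, by 0.7 kcal/mol: the two values count as about the same. Going from the gas phase to a conductor-like polarizable continuum model of toluene at B3LYP-D3(BJ)/def2-SVP, in electronic energy, moves the barrier, counted from the separated molecules, by 0.3 kcal/mol: the two values count as about the same, and going from the gas phase to the SMD (solvation model based on density) continuum model of toluene at B3LYP-D3(BJ)/def2-SVP, in electronic energy, moves the barrier, counted from the separated molecules, by 0.1 kcal/mol: the two values count as about the same.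

Where does the step lead? The step has a -71.2 kcal/mol reaction energy at ωB97M-V/def2-TZVP//B3LYP-D3(BJ)/def2-SVP in the gas phase, in electronic energy, between the separate, relaxed molecules of the two sides. The blind forecast of -46.0 kcal/mol for the reaction energy in electronic energy between the separate, relaxed molecules of the two sides at ωB97M-V/def2-TZVP//B3LYP-D3(BJ)/def2-SVP in the gas phase came out 25.2 kcal/mol too high. The path has a -68.6 kcal/mol reaction energy at ωB97M-V/def2-TZVP//B3LYP-D3(BJ)/def2-SVP in the gas phase, in electronic energy, between the minima at the two ends of the path. The geometry's own level gives a -68.8 kcal/mol reaction energy at B3LYP-D3(BJ)/def2-SVP in the gas phase, in electronic energy, between the minima at the two ends of the path.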